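`CCC(=O)[C:5](=[CH2:8])[CH2:3][N+:1](C)(C)[O-:2]>>CCC(=O)[C:5]([CH2:8][O:2][N:1](C)C)=[CH2:3]`

`CO[C:5](=[CH2:8])[CH2:3][N+:1](C)(C)[O-:2]>>CO[C:5]([CH2:8][O:2][N:1](C)C)=[CH2:3]`

Each of the two reactions drawn here, read from left to right, is a [2,3]-Meisenheimer rearrangement of an allylic amine oxide.

The single change between the two structures is the group on C5: the propanoyl member carries a propanoyl group there, joined through its carbonyl carbon, and the methoxy member carries a methoxy group, joined through its oxygen. The rest of the two reactants is identical. Each is an amine oxide: N1 bears a formal positive charge, two methyl groups and O2, which bears a formal negative charge. N1 is also bonded to the methylene carbon C3, and C3 to C5, which is joined by a double bond to the terminal methylene carbon C8. In both reactions C8-O2 forms and C3-N1 breaks. C5-C3 rises to a double bond and C8-C5 drops to a single bond. The varied group stays on C5, the middle atom of the three-carbon unit C3, C5, C8: C5 stands on neither the bond that forms nor the bond that breaks, and it is directly bonded to C3 and C8, the carbons that do. N1 and O2 stay bonded. Each product is uncharged: C8 carries O2, O2 carries N1 with its two methyl groups, and C3 is the terminal methylene carbon of the double bond to C5.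

No structure is optimised anew in the solvent model: the geometries are the gas-phase ones; both members' barriers are counted from the reactant at its lowest located minimum; a gap is called only where it is larger than 1.0 kcal/mol; electronic energy and the level B3LYP-D3(BJ)/def2-SVP apply to every barrier here.

The propanoyl member comes to a barrier of 10.0 kcal/mol in the gas phase, the methoxy member to one of 15.0 kcal/mol: the two lie 5.0 kcal/mol apart, and the propanoyl member has the lower barrier.

For the propanoyl member the barrier in a conductor-like polarizable continuum model of acetonitrile is 14.2 kcal/mol, for the methoxy member it is 21.5 kcal/mol; the propanoyl member's is the lower by 7.3 kcal/mol.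

Going from the gas phase to the conductor-like model of acetonitrile, the barrier of the propanoyl member moves by +4.2 kcal/mol, that of the methoxy member by +6.5 kcal/mol: the gap (the methoxy member's barrier less the propanoyl member's) goes from +5.0 kcal/mol to +7.3 kcal/mol and so moves by 2.3 kcal/mol.

With 196 pairs of 103 reactions of this class counted, a gap moves by 0.8 kcal/mol in the median where a barrier moves by 4.2 kcal/mol (sizes alone), and by 1.4 kcal/mol or less in eight pairs of ten; the order that is called in the gas phase, in 110 pairs, stands in the conductor-like model of acetonitrile in 99, is turned round in none and is too close to call in 11; this pair is one of those counted.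

Where a further pair of the class comes in, what the gap is in the gas phase serves as the estimate in the conductor-like model of acetonitrile, and eight of ten stay within 1.4 kcal/mol of that; a barrier by itself moves by 4.2 kcal/mol in the median, at least twice as far as a gap (0.8 kcal/mol); how true the continuum model is lies outside these numbers.

For this pair the gap's move is 2.3 kcal/mol: beyond the 1.4 kcal/mol that covers eight cases of ten; the pair's order holds: the propanoyl member has the lower barrier in the gas phase and in the conductor-like model of acetonitrile.

How often such an estimate holds was counted on some computed cases of the class; for further cases it may hold less often.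

B3LYP-D3(BJ)/def2-SVP puts the gas-phase barriers too low: on the same geometries ωB97M-V/def2-TZVP gives 17.3 kcal/mol for the propanoyl member and 27.7 kcal/mol for the methoxy member.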